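`FC(F)[C:9]1=[CH:6][C:2](=[O:3])[C:1](=[O:4])[O:5]1>>FC(F)[C:9]([CH:6]=[C:2]=[O:3])=[O:5].[C-:1]#[O+:4]`

`CC[C:9]1=[CH:6][C:2](=[O:3])[C:1](=[O:4])[O:5]1>>CC[C:9]([CH:6]=[C:2]=[O:3])=[O:5].[C-:1]#[O+:4]`

The two reactions drawn here belong to one class: read from left to right, each is a loss of carbon monoxide from a furan-2,3-dione to an alpha-oxoketene.

The difluoromethyl member and the ethyl member share one five-membered ring of four carbon atoms and one oxygen atom. Going round the ring from the oxygen O5, the atoms are C1, C2, C6 and C9, and C9 closes the ring back to O5. C1 and C2 are adjacent carbonyl carbons, carrying O4 and O3 respectively. C6 bears one hydrogen and is joined to C9 by the ring double bond. In both reactions two bonds break as drawn, O5-C1 and C1-C2, and no bond forms between atoms that were unconnected. C1 leaves with O4 as carbon monoxide, with C1-O4 drawn as a triple bond. The ring is open in what remains: O5-C9 rises to a double bond, C6-C9 drops to a single bond, and C2-C6 rises to a double bond. The second product is an open chain with a ketone carbon at C9 and a ketene unit at C6, C2 and O3. The one group that is changed stands on C9: a difluoromethyl group in the difluoromethyl member, an ethyl group in the ethyl member. C9 is an end of neither breaking bond; it is the neighbour of O5, which is an end of O5-C1.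

The kind of energy and the medium stay the same throughout: electronic energy, in the gas phase; either member's barrier starts from the reactant at its lowest located minimum; no structure is optimised anew for either level: the geometries are those of B3LYP-D3(BJ)/def2-SVP; two barriers that lie 1.0 kcal/mol or less apart count as too close to call.

At M06-2X/def2-TZVP one finds a barrier of 25.2 kcal/mol for the difluoromethyl member and of 28.2 kcal/mol for the ethyl member; the difluoromethyl member's is the lower by 3.0 kcal/mol.

At ωB97M-V/def2-TZVP the barrier is 24.6 kcal/mol for the difluoromethyl member and 27.5 kcal/mol for the ethyl member: the two lie 2.9 kcal/mol apart, and the difluoromethyl member has the lower barrier.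

Set against M06-2X/def2-TZVP, ωB97M-V/def2-TZVP moves the difluoromethyl member's barrier by -0.6 kcal/mol and the ethyl member's by -0.7 kcal/mol; with its sign, as the ethyl member's barrier less the difluoromethyl member's, the gap reads +3.0 kcal/mol and then +2.9 kcal/mol: a move of 0.1 kcal/mol.

Taking the counted pairs of the class together, 345 pairs of 238 reactions, the sizes of the moves have these medians: 1.2 kcal/mol for a barrier, 0.2 kcal/mol for a gap; for eight of ten gaps the move is 0.6 kcal/mol or less; among the 196 pairs with a called gap at M06-2X/def2-TZVP the order is the same at ωB97M-V/def2-TZVP for 186, the other way round for none and too close to call for 10; this pair is one of those counted.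

Should a further pair of this class come up, the gap at ωB97M-V/def2-TZVP is estimated as the gap at M06-2X/def2-TZVP, plus or minus 0.6 kcal/mol in eight cases of ten; against a gap's 0.2 kcal/mol, a barrier's own median move is 1.2 kcal/mol: twice as much or more; how true either level is lies outside these numbers.

This pair's gap moves by 0.1 kcal/mol, within the allowance of 0.6 kcal/mol; the pair's order holds: the difluoromethyl member has the lower barrier at M06-2X/def2-TZVP and at ωB97M-V/def2-TZVP.

How often such an estimate holds was counted on some computed cases of the class; for further cases it may hold less often.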